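In `C[C:7]#[N+:1][O-:8].C[C:4](c1ncco1)=[O:6]>>C[C:7]1=[N:1][O:8][C@@:4](C)(c2ncco2)[O:6]1`, the bonds to be made are C7-O6, from the nitrile carbon to the carbonyl oxygen, and O8-C4, from the oxide oxygen to the carbonyl carbon; C7-N1 drops to a double bond and O6-C4 drops to a single bond. The step drawn here, read from left to right, is a 1,3-dipolar cycloaddition of a nitrile oxide to a carbonyl group. One reactant, `C[C:7]#[N+:1][O-:8]`, is acetonitrile oxide: C7 carries a methyl group and is triply bonded to N1, which bears a formal positive charge, while O8, singly bonded to N1, bears a formal negative charge. The other reactant, `C[C:4](c1ncco1)=[O:6]`, is a methyl ketone: its carbonyl carbon C4, doubly bonded to O6, carries a methyl group and an oxazole ring, attached through the ring carbon that stands between the ring nitrogen and the ring oxygen. The product, `C[C:7]1=[N:1][O:8][C@@:4](C)(c2ncco2)[O:6]1`, is one neutral molecule built around a five-membered ring, with its atoms in the order C7, N1, O8, C4, O6. The formal charges on N1 and O8 are gone from this structure. C4 is a stereocentre in the product, bearing the methyl group and the oxazole ring beside O6 and O8, and the drawing gives it one configuration. Energies, geometries and harmonic frequencies alike come from B3LYP-D3(BJ)/def2-SVP, gas phase; a reaction energy here is the product side's energy less the reactant side's, taken between the separate, relaxed molecules of the two sides; the class is one in which two molecules become one. A correction of +3.4 kcal/mol leads from this step's reaction energy of -29.8 kcal/mol in electronic energy to -26.4 kcal/mol with zero-point energy. Zero-point energy is what vibrations hold even at absolute zero; one molecule made from two has more vibrations than the two had together. Taking every class together, over 22,029 computed steps in which two molecules become one, none larger than 28 non-hydrogen atoms, the correction has a median of +4.5 kcal/mol, and four in five lie between +3.4 kcal/mol and +5.6 kcal/mol; for a similar step of a class not counted here: add 4.5 kcal/mol to its electronic reaction energy; margin 1.1 kcal/mol. That count is mostly of cycloadditions, though, and a whole class of any kind can lie outside its margin. +3.8 kcal/mol is the median correction of 73 counted steps of this one class; four in five of them lie from +3.1 kcal/mol to +4.8 kcal/mol; this step lies inside that range. To estimate the reaction energy with zero-point energy of a further step of this class, add 3.8 kcal/mol to its electronic reaction energy and allow 1.0 kcal/mol, as far as that range reaches from the median; the margins told here describe the correction's spread, not the reaction energy's accuracy. On this step the coarser rule gives -25.3 kcal/mol against -26.4 kcal/mol computed: 1.1 kcal/mol apart, inside the coarser rule's margin of 1.1 kcal/mol. The class's rule, worked likewise: -29.8 kcal/mol plus 3.8 kcal/mol gives -26.0 kcal/mol, 0.4 kcal/mol from the computed -26.4 kcal/mol, inside the class's margin of 1.0 kcal/mol; on this step the class's rule is the closer of the two. This step's electronic reaction energy is better taken from ωB97M-V/def2-TZVP, which on the same geometries gives -38.2 kcal/mol.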